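In `C1CC1[N+:1](=[CH2:9])[O-:6].C/[N:4]=[CH:5]/CC(F)F>>C[N:4]1[O:6][N:1](C2CC2)[CH2:9][C@H:5]1CC(F)F`, a cyclopropyl ring sits on N1 of the nitrone and a methyl group on N4 of the imine, and C5 of the imine carries a difluoroethyl chain, whose methylene is attached directly to C5 and whose terminal carbon bears two fluorine atoms. The step drawn here, read from left to right, is a 1,3-dipolar cycloaddition of a nitrone to an imine. This way round is one of two ways in which these two partners could add; calculation alone does not settle which way such partners take in an experiment. In the nitrone `[CH2:9]=[N+:1]([O-:6])C1CC1`, N1 carries the formal positive charge and is double-bonded to C9, a methylene end with two hydrogens, while O6 carries the formal negative charge. In the imine `C/[N:4]=[CH:5]/CC(F)F`, N4 is double-bonded to C5, and C5 holds one hydrogen. Two bonds form: C9-C5 joins the methylene end to the imine carbon, and O6-N4 joins the oxygen to the imine nitrogen. C9-N1 drops to a single bond, and C5-N4 drops to a single bond. The product `C[N:4]1[O:6][N:1](C2CC2)[CH2:9][C@H:5]1CC(F)F` is a neutral five-membered ring in which O6 stands between N1 and N4, and C5, now a stereocentre, bears C9, N4, its hydrogen and the difluoroethyl chain. The geometries come from B3LYP-D3(BJ)/def2-SVP; the barriers, electronic energies in the gas phase, count from the separated molecules. The path computed for this step runs through the endo saddle point. This step's barrier reads 29.4 kcal/mol at M06-2X/def2-TZVP and 27.5 kcal/mol at ωB97M-V/def2-TZVP, a move by -1.9 kcal/mol. For that change the class's median is -0.7 kcal/mol over 65 steps computed alike; eight of ten lie between -1.1 kcal/mol and -0.3 kcal/mol; this step lies under the lower end of that span. On a next step computed alike the M06-2X/def2-TZVP barrier and the class's median together estimate the barrier that ωB97M-V/def2-TZVP would give, allowance 0.4 kcal/mol: in eight of ten cases or more a counted step stayed within the allowance. If nothing is added, this step's barrier at M06-2X/def2-TZVP is 1.9 kcal/mol off the one at ωB97M-V/def2-TZVP; once the median is added the distance is 1.2 kcal/mol (the sum: 28.7 kcal/mol): outside the allowance. This step does not belong to the 65 steps counted.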